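`[CH:6]#[N+:1][NH-:3].CS(=O)(=O)/[N:2]=[CH:4]/C`

The ring in which the bonds change has five atoms: C6, N1 and N3 of one partner, N2 and C4 of the other. The reaction as drawn is `[CH:6]#[N+:1][NH-:3].CS(=O)(=O)/[N:2]=[CH:4]/C>>CS(=O)(=O)[N:2]1[CH:6]=[N:1][NH:3][C@H:4]1C`. As drawn, from left to right, this step is a 1,3-dipolar cycloaddition of a nitrile imine to an imine.

One partner is a chain of three heavy atoms. C6 carries one hydrogen and a triple bond to N1, N1 bears the formal positive charge, and N3, bonded to N1, carries one hydrogen and the formal negative charge. The other partner has a double bond between N2 and C4. N2 carries the methylsulfonyl group, and C4 carries a methyl group and one hydrogen.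

Two bonds form, C6-N2 and N3-C4. They join the ends of the chain to the two atoms of the double bond, so a ring closes. Read round the drawn ring, the atoms run from N2 through C6, N1, N3 and C4 back to N2. N1 gains no new partner and stands between C6 and N3. In the drawn product N2-C4 drops to a single bond, C6 and N1 are joined by a double bond, and C4 is a stereocentre. The sulfonyl group stays on N2 and the methyl group stays on C4, and neither group takes part in a bond change as drawn.

The drawing does not tell how high the path climbs, or where along it the energy peaks. Those matters belong to the calculation. What follows is electronic energy at B3LYP-D3(BJ)/def2-SVP in the gas phase wherever nothing else is named, with each barrier counted from the complex of the two partners. Throughout, the bond orders are of Wiberg's kind, in the IAO basis and the charges are IAO charges.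

The pairs of atoms to look at are C6 with N2 and N3 with C4, which the new bonds join: 1% into the stretch of the path in which the bonds change, the electronic energy at B3LYP-D3(BJ)/def2-SVP in the gas phase stands at 5.1 kcal/mol above the complex of the two partners; C6-N2 is 2.88 Å long (bond order 0.03), N3-C4 is 2.64 Å long (0.08).

Where does the transition state lie? The transition state comes at 47% of the stretch of the path in which the bonds change.

How high does it stand? Its height comes out as a barrier of 10.2 kcal/mol in electronic energy above the complex of the two partners at B3LYP-D3(BJ)/def2-SVP in the gas phase. Beside it stands a barrier of 9.0 kcal/mol in electronic energy above the complex of the two partners at ωB97M-V/def2-TZVP//B3LYP-D3(BJ)/def2-SVP in the gas phase.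

How far have the bond changes come at that point? Judged by how far the bond changes have come, the transition state is early. The path runs in one stage.

The same pairs of atoms, C6 with N2 and N3 with C4, are the ones to read again: 76% into the stretch of the path in which the bonds change, the electronic energy at B3LYP-D3(BJ)/def2-SVP in the gas phase stands at 8.9 kcal/mol below the complex of the two partners; C6-N2 is 1.90 Å long (bond order 0.67), N3-C4 is 1.72 Å long (0.79).

The point at 76% of that stretch is not the path's end: its energy stands 37.5 kcal/mol above the minimum at the product end of the path. The step has a reaction energy of -46.4 kcal/mol in electronic energy between the minima at the two ends of the path at B3LYP-D3(BJ)/def2-SVP in the gas phase.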